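Bonds to make and break in `C[C:1](=[CH2:6])[O:2][CH2:4]/[CH:3]=[CH:9]/c1ccncc1>>C[C:1]([CH2:6][C@@H:9](c1ccncc1)[CH:3]=[CH2:4])=[O:2]`: C6-C9 forms, O2-C4 breaks. Those two are the drawn sigma changes, and the four bonds between them shift as well.

Reading the left side atom by atom: C1 carries a methyl group, a double bond to the methylene end C6, and O2. O2 is joined on its other side to the methylene carbon C4, C4 is joined to C3, and C3 is double-bonded to C9. C9 carries the pyridine ring, attached through the ring carbon opposite the nitrogen, and the double bond between C3 and C9 is drawn trans. This is an allyl vinyl ether, the skeleton of a Claisen rearrangement: a chain of six atoms, C6, C1, O2, C4, C3, C9, with a double bond at each end. The two end atoms are the ones that join.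

Now the remaining bonds. C1-O2 rises to a double bond, so the ether oxygen ends up as a ketone oxygen. C4-C3 rises to a double bond, so a vinyl group appears on C9. C6-C1 drops to a single bond, and C3-C9 drops to a single bond.

On the right side, C1 is the carbonyl carbon of a methyl ketone, and C6 is a methylene linking C1 to C9. C9 is now a stereocentre bearing one hydrogen, the pyridine ring, C6 and the vinyl group. The methyl group and the pyridine ring keep their bonds as drawn. Both sides are neutral and hold the same atoms, so this is a rearrangement of one molecule: nothing comes in and nothing goes out.

In the calculation the transition state is a boat, where the reacting atoms form a ring of six atoms. How high is the barrier to that boat?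

Each number in a solvent rests on single points at the gas-phase geometries, in electronic energy at B3LYP-D3(BJ)/def2-SVP, and is set against the gas phase; the barrier is counted from the minimum at the reactant end of the path; up to 0.5 kcal/mol counts as about the same.

The calculation finds a barrier of 28.7 kcal/mol in the gas phase.

With the conductor-like model, acetonitrile lowers the barrier by 1.4 kcal/mol; toluene lowers it by 0.7 kcal/mol.

With SMD, acetonitrile lowers the barrier by 0.6 kcal/mol; toluene lowers it by 0.1 kcal/mol: the second counts as about the same as in the gas phase.

For acetonitrile SMD leaves the barrier 0.8 kcal/mol above the conductor-like model's, the larger of the two gaps between the models.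

The charges are IAO charges.

The labelled atoms are C1, O2, C3, C4, C6 and C9, the six chain atoms as drawn, and at them C6-C9 forms, O2-C4 breaks, C1-O2 and C4-C3 rise to double bonds, and C6-C1 and C3-C9 drop to single bonds.

Signs aside, the labelled atoms bear 0.17 e more charge at the transition state than at the reactant end of the path.

Of every 100 steps computed alike whose labelled atoms bear over 0.10 e more charge, signs aside, at the transition state, acetonitrile in the conductor-like model lowers the barrier in 64, leaves it about the same in 20 and raises it in 16: this step is one of the 64 with the lower barrier; in SMD acetonitrile lowers this step's barrier.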